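`COC(=O)[N-:8]/[N+:3](C)=[N:2]/C.C[C:5]#[C:7]C(F)(F)F`

Five groups sit on the reacting atoms as drawn: a methoxycarbonyl group on N8, a methyl group on each of N3 and N2, a methyl group on C5 and a trifluoromethyl group on C7. One partner, `COC(=O)[N-:8]/[N+:3](C)=[N:2]/C`, is an open chain of three nitrogen atoms. N3, the central atom, carries a formal positive charge and N8 a formal negative charge, while N2 carries no formal charge. In this chain N3 is joined to N2 by a double bond and to N8 by a single bond. The methoxycarbonyl group is attached to N8 through its carbonyl carbon. The other partner, `C[C:5]#[C:7]C(F)(F)F`, is a chain of four carbon atoms with a triple bond between its two inner atoms, C5 and C7, and neither of these bears a hydrogen atom. In the reaction `COC(=O)[N-:8]/[N+:3](C)=[N:2]/C.C[C:5]#[C:7]C(F)(F)F>>COC(=O)[N:8]1[N:3](C)[N:2](C)[C:7](C(F)(F)F)=[C:5]1C`, the new bond N2-C7 forms and the new bond N8-C5 forms in the same step, N2-N3 drops to a single bond, and the C7-C5 triple bond drops to a double bond. No atom is lost from either partner. The drawing pairs the methyl-bearing nitrogen end of the chain with the trifluoromethyl-bearing carbon, and the methoxycarbonyl-bearing nitrogen end with the methyl-bearing carbon. The product, `COC(=O)[N:8]1[C:5](C)=[C:7](C(F)(F)F)[N:2](C)[N:3]1C`, holds a five-membered ring of three nitrogen atoms and two carbon atoms, and it is drawn with no formal charges. Going round this ring, N8 is bonded to N3, N3 to N2, N2 to C7, C7 to C5 and C5 back to N8. Each group stays on the atom that bore it in the reactants, so the two methyl groups on nitrogen stand on adjacent ring atoms, N3 and N2, and the methoxycarbonyl group stands on N8. The ring's one double bond lies between the carbon bearing the trifluoromethyl group, C7, and the carbon bearing the methyl group, C5. For this reaction's class there is a card, counted over 36 reactions that we computed ourselves; as drawn, each is a 1,3-dipolar cycloaddition of an azimine to an alkyne, and each has a path that joins its two ends; all of them pair an azimine with an internal alkyne or ethyne. The level is ωB97M-V/def2-TZVP//B3LYP-D3(BJ)/def2-SVP in the gas phase, the energies are electronic, and a barrier counts from the separated molecules. Eight of ten barriers of the card lie between 8.0 kcal/mol and 21.5 kcal/mol; the median is 13.7 kcal/mol. How far such an estimate carries, the members show: left out in turn and given the median of the others, they are missed by 3.5 kcal/mol on the mean; for 53% of them the estimate lies within two kcal/mol. Made without this reaction, the estimate is 13.8 kcal/mol. The calculation gives a barrier of 10.1 kcal/mol. Among the card's barriers this one lies inside the span that holds eight of ten. The estimate is 3.7 kcal/mol too high; this miss is about as large as the card's mean error, 3.5 kcal/mol. At the saddle point, for N2-C7 eight of ten of the card's reactions have 2.08 Å to 2.20 Å, the card estimates 2.15 Å, and the calculation gives 2.16 Å; for N8-C5 eight of ten of the card's reactions have 2.12 Å to 2.22 Å, the card estimates 2.19 Å, and the calculation gives 2.16 Å. By how far its bonds have changed, this is an early transition state.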